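Start with the drawings. The azide `O=[N+]([O-])c1cccc([N:7]=[N+:5]=[N-:2])c1` has its 3-nitrophenyl group on N7, with N5 in the middle of the chain and N2 at the free end. The partner `CO[CH:9]=[CH2:1]` has a methoxy group on C9, and C1 is a bare methylene end. The second azide, `Fc1c(F)c(F)c([N:7]=[N+:5]=[N-:2])c(F)c1F`, carries a pentafluorophenyl group on N7 and meets the same alkene. The reaction as drawn for the 3-nitrophenyl member is `O=[N+]([O-])c1cccc([N:7]=[N+:5]=[N-:2])c1.CO[CH:9]=[CH2:1]>>CO[C@H:9]1[N:2]=[N:5][N:7](c2cccc([N+](=O)[O-])c2)[CH2:1]1`. N7-C1 forms and N2-C9 forms. The product ring has five atoms.

The one change sits directly on N7, an atom that gains a bond. In the 3-nitrophenyl ring the nitro group stands meta to N7. In the pentafluorophenyl ring two of the five fluorines stand ortho to N7.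

The forecaster reasoned that the alkene's filled orbital would interact with the azide's empty orbital, and that anything pulling electron density out of the azide would lower that empty orbital and the barrier. It reasoned that the meta nitro group would act only through the sigma framework and the general electron poverty of the ring. The forecaster thought the five fluorines would pull harder through the sigma bonds. The forecaster expected the ortho fluorines to twist the azide against the ring and weaken donation from the ring. The forecaster concluded that the pentafluorophenyl azide would have the lower barrier, and it guessed a size for the gap.

The level is ωB97M-V/def2-TZVP//B3LYP-D3(BJ)/def2-SVP in the gas phase, the energies are given in electronic energy and a barrier is counted from the separated molecules, unless something else is named. On the direction, the blind forecast that the pentafluorophenyl member would have the lower barrier holds: the barrier in electronic energy above the separated molecules at ωB97M-V/def2-TZVP//B3LYP-D3(BJ)/def2-SVP in the gas phase for the pentafluorophenyl member, 21.5 kcal/mol, is lower than that for the 3-nitrophenyl member, 23.2 kcal/mol. The blind forecast of 1.5 kcal/mol for the gap by which the pentafluorophenyl member would lie below the other, both barriers taken in electronic energy above the separated molecules at ωB97M-V/def2-TZVP//B3LYP-D3(BJ)/def2-SVP in the gas phase, came out 0.2 kcal/mol too small, which counts as a hit. Going from one aryl group to the other on N7, the barrier in electronic energy above the separated molecules at ωB97M-V/def2-TZVP//B3LYP-D3(BJ)/def2-SVP in the gas phase of the 3-nitrophenyl member lies 1.7 kcal/mol above that of the pentafluorophenyl member.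

Now the saddle points themselves. Bond orders are Wiberg bond orders in the IAO basis and charges are IAO charges, at B3LYP-D3(BJ)/def2-SVP. The changed group stands on N7. The bond to ask about next is N7-C1, then N2-C9, along with the charges on the four atoms of those two bonds. The two members are about the same in the mean share of their change in bond order that the two forming bonds have made, the charge on N7, the charge on N2, the charge on C1, the charge on C9 and the synchronicity, all at the transition state. As for the place on the path, the transition state is early in both members.

Next, where the step ends: the reaction energy in electronic energy between the separate, relaxed molecules of the two sides at ωB97M-V/def2-TZVP//B3LYP-D3(BJ)/def2-SVP in the gas phase for the pentafluorophenyl member, -28.4 kcal/mol, is higher than that for the 3-nitrophenyl member, -30.3 kcal/mol.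

How far does the effect hang on the method? The barrier in electronic energy above the separated molecules at B3LYP-D3(BJ)/def2-SVP in the gas phase for the pentafluorophenyl member, 15.3 kcal/mol, is lower than that for the 3-nitrophenyl member, 16.4 kcal/mol.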